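Notes to self on this step. The forecaster could see the structures, the bonds that change, the level, the medium and the question, and it could see no number from the calculation.

The step as drawn: `CC(=O)[CH:6]=[N+:4]=[N-:7].CCC(=O)/[CH:2]=[CH:3]/C>>CCC(=O)[C@@H:2]1[N:7]=[N:4][C@@H:6](C(C)=O)[C@H:3]1C`. As drawn, from left to right, this step is a 1,3-dipolar cycloaddition of a diazo compound to an alkene. Partner A is `CC(=O)[CH:6]=[N+:4]=[N-:7]`, which bears N4, C6 and N7, and partner B is `C/[CH:3]=[CH:2]/C(=O)CC`, which bears C2 and C3. In the drawing, C6 carries the acetyl group and N7 is the terminal nitrogen. C2 carries the ketone group with the ethyl chain, and C3 carries a methyl group. Two bonds form, C6-C3 and N7-C2. C3-C2 drops to a single bond. C6-N4 drops to a single bond as well. The product has a five-membered ring holding C2, N7, N4, C6 and C3.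

The forecaster reasoned that C6 would be the nucleophilic end of the dipole and that C3 would be the electrophilic end of the alkene. It expected C6-C3 to be the shorter forming bond at the transition state. The forecaster thought N7 a weak electrophile, and it expected N7-C2 to stay stretched. The forecaster argued that the acetyl group on C6 would lower the energy of the dipole's nucleophilic orbital. It judged both partners to be electron-poor and mismatched. It assumed that the methyl group on C3 would make the alkene a slightly worse acceptor. The forecaster concluded that these features would raise the barrier. The forecaster assumed an appreciably exothermic step, and it reasoned that the transition state should not be late. The forecaster concluded from its two lengths that the transition state would be central.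

Now the calculation. Along the path the bonds change in one stage. The optimised structure has C6-C3 at 2.11 Å at the transition state. The forecast of 2.20 Å for C6-C3 turned out 0.09 Å too long, which counts as a hit. The other forming bond comes in with N7-C2 at 2.31 Å. The forecast of 2.50 Å for N7-C2 turned out 0.19 Å too long. For scale, the calculation has C6-C3 at 1.55 Å at the product end of the path and N7-C2 at 1.51 Å.

Next, the electronic picture of that geometry. The bond orders are of Wiberg's kind, in the IAO basis and the charges are IAO charges, at B3LYP-D3(BJ)/def2-SVP. The forming bonds carry a C6-C3 bond order of 0.43 at the transition state and an N7-C2 bond order of 0.29. The bonds already present have a C6-N4 bond order of 1.18, a C3-C2 bond order of 1.43 and an N4-N7 bond order of 2.31. How far have the forming bonds come? C6-C3 has covered 45% of the way to its product bond order, and N7-C2 has covered 30% of the way to its product bond order. On average the two forming bonds stand at 37% of their change in bond order. The blind forecast that the transition state would be central does not hold: the saddle point is early.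

What passes between the two molecules? Partner A has given up 0.09 e of charge at the transition state, and partner B has taken up 0.09 e of charge at the transition state. On C6 the path runs from -0.26 e on C6 at the reactant end of the path to -0.16 e on C6 at the transition state. On the frontier orbitals, the gap from the HOMO of partner A to the LUMO of partner B at B3LYP-D3(BJ)/def2-SVP, 5.4 eV, is larger than the gap from the HOMO of partner B to the LUMO of partner A at B3LYP-D3(BJ)/def2-SVP, 4.5 eV.

Energies come last in these notes. Energies are given in electronic energy at ωB97M-V/def2-TZVP//B3LYP-D3(BJ)/def2-SVP in the gas phase and a barrier is counted from the complex of the two partners, unless something else is named. The step as a whole has a reaction energy of -21.2 kcal/mol at ωB97M-V/def2-TZVP//B3LYP-D3(BJ)/def2-SVP in the gas phase, in electronic energy, between the minima at the two ends of the path. Reaching the saddle geometry costs each partner something, and the electronic distortion energy of partner A at B3LYP-D3(BJ)/def2-SVP in the gas phase, 23.6 kcal/mol, is larger than that of partner B, 12.3 kcal/mol. The 23.6 kcal/mol of electronic energy to distort partner A, the 12.3 kcal/mol of electronic energy to distort partner B and the electronic interaction energy of -23.2 kcal/mol between them add up to the barrier of 12.7 kcal/mol in electronic energy above the separated molecules at B3LYP-D3(BJ)/def2-SVP in the gas phase. The calculation gives a barrier of 21.6 kcal/mol at ωB97M-V/def2-TZVP//B3LYP-D3(BJ)/def2-SVP in the gas phase, in electronic energy, above the complex of the two partners. The blind forecast of 22.0 kcal/mol for the barrier in electronic energy above the complex of the two partners at ωB97M-V/def2-TZVP//B3LYP-D3(BJ)/def2-SVP in the gas phase turned out 0.4 kcal/mol too high, which counts as a hit.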